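`[Pd+:2]([c:3]1cc2[C@H]3[C@@]4(CC(=C)[C@@](O)(C4)CC3)[C@H](c2c(c1O/C=C/C(=O)OC)C)C(OC)=O)(<-[P:5](C)(C)C)<-[OH:1][B-:6]([c:4]1ccc(F)cc1)(O)O`

On both sides of the step, Pd2 keeps the aryl ring at C3, with its cage, ester and enol ether, and the phosphine at P5, while O1 stays attached to B6 and held on Pd2: `[Pd+:2]([c:3]1cc2[C@H]3[C@@]4(CC(=C)[C@@](O)(C4)CC3)[C@H](c2c(c1O/C=C/C(=O)OC)C)C(OC)=O)(<-[P:5](C)(C)C)<-[OH:1][B-:6]([c:4]1ccc(F)cc1)(O)O>>[Pd:2](<-[OH:1][B:6](O)O)([c:4]1ccc(cc1)F)(<-[P:5](C)(C)C)[c:3]1c(O/C=C/C(OC)=O)c(c2c([C@@H]3CC[C@]4(C(=C)C[C@]3([C@H]2C(OC)=O)C4)O)c1)C`. Behind energies and geometries stands the neural network potential OrbMol v2. The phosphine is trimethylphosphine, bound through P5. At the start, cationic Pd2 faces an anionic, four-coordinate B6 that carries O1, two further oxygens and the fluorophenyl ring at C4. The drawing leaves it out, but C4 bridges B6 and Pd2 from the start. What happens here is an aryl transfer from boron to palladium (a transmetalation). C4 leaves B6 for Pd2. In the end form, B6 carries three oxygens, and Pd2 holds C3, C4, P5 and O1.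

The forecaster read the start as a zwitterion-like contact pair, with the fluorophenyl ipso carbon C4 already leaning onto the open site opposite P5, and took most of the reorganisation as done. Four-coordinate boron made C4 strongly nucleophilic and the cationic metal was electrophilic, which suggested an easy step in which the remote cage, ester and enol ether added only small steric effects and the para fluorine took away little. The main cost, in that reading, lay in straining the closed four-membered array of palladium, oxygen, boron and carbon and in placing C4 opposite the phosphine, a strong donor. A downhill step was forecast from the loss of charge separation and from a strong metal-aryl bond replacing a weak boronate carbon-boron bond, though the two neighbouring aryls and the poorly held oxygen donor opposite C3 were taken to give some of that gain back. Given that exothermicity, the forecaster placed the saddle early to middling, with palladium already near bonding to C4 and C4-B6 only moderately stretched.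

The potential was fitted to ωB97M-V in def2-TZVPD. The calculation is best read first through the two exchanging bonds. Pd2-C4 is 2.37 Å in the first minimum, 2.19 Å at the saddle point and 2.06 Å in the second minimum. On the forming bond at the transition state the forecaster named 2.18 Å, which is 0.01 Å too short. C4-B6 is 1.66 Å in the first minimum and 1.99 Å at the saddle. The guess for the breaking bond at the saddle point, 1.85 Å, was 0.14 Å too short. At the saddle point C4 stands opposite P5, and O1 opposite C3. The angle C3-Pd2-C4 runs from 109° through 93° in the transition structure to 88°. The angle C3-Pd2-O1 is 177° in the first minimum, 171° in the transition structure and 172° in the second minimum. Pd2-P5 goes from 2.21 Å in the first minimum to 2.27 Å at the saddle and to 2.34 Å in the second minimum. The sum of the three oxygen-boron-oxygen angles at B6 moves from 329° through 342° at the saddle to 360°. The energies come last. Gas-phase electronic energy is meant, counted from the first minimum. This step has a 12.2 kcal/mol barrier. One starting conformer stands behind the barrier. For the barrier the forecast was 9.0 kcal/mol, 3.2 kcal/mol too low. Counted from the start, the final form is 7.4 kcal/mol lower, and the second minimum faces a return barrier of 19.6 kcal/mol. On end minus start the forecaster offered -14.0 kcal/mol, which is 6.6 kcal/mol too low. No further arrangement of the groups round palladium was computed.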